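Note to self on this ring closure: how much of the work is already done when the pair reaches its saddle point?

The step as drawn: `FC(F)[C:2]#[N+:4][S-:8].C[C:3](C)=[N:7]CC#N>>C[C:3]1(C)[C:2](C(F)F)=[N:4][S:8][N:7]1CC#N`.

As drawn, from left to right, this step is a 1,3-dipolar cycloaddition of a nitrile sulfide to an imine.

This way round is computed here as a rival to the other one; whether partners of these two kinds take it in an experiment is not said here.

Partner A is `FC(F)[C:2]#[N+:4][S-:8]`, which bears C2, N4 and S8, and partner B is `C[C:3](C)=[N:7]CC#N`, which bears C3 and N7.

Reading the structures: on partner A, N4 sits between C2 and S8, with the formal plus on N4 and the formal minus on S8. C2 carries the difluoromethyl group. On partner B, C3 carries two methyl groups and N7 carries the cyanomethyl group. The product is a five-membered ring.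

Two bonds form: C2-C3 and S8-N7. As drawn, C2-N4 goes from triple to double, and C3-N7 drops to a single bond. Nothing breaks outright. Both new bonds end on reacting atoms of partner B, and both of its reacting atoms are the ends of one double bond. So the open questions are these. How long are the new bonds at the saddle point? How much bond order has each picked up? Does anything sit between the two ends of the path? Which partner gives up charge? What does the bending cost?

Geometry to begin with. The saddle point has lengths of 2.14 Å for C2-C3 and 2.52 Å for S8-N7 at the transition state. For scale, the closed ring has C2-C3 measuring 1.55 Å at the product end of the path and S8-N7 measuring 1.76 Å.

Now bond order. By bond order is meant the Wiberg bond order in the IAO basis, by charge the IAO charge, at B3LYP-D3(BJ)/def2-SVP. The optimised structure has a C2-C3 bond order of 0.35 at the transition state and an S8-N7 bond order of 0.29. As progress, C2-C3 stands at 38% of its change in bond order, and S8-N7 stands at 31% of its change in bond order. What about the two multiple bonds, C2-N4 and C3-N7? The same structure carries a C2-N4 bond order of 2.06 and a C3-N7 bond order of 1.52. Placing the saddle point on the path: on average the two forming bonds stand at 34% of their change in bond order, and this is an early transition state. And between the ends? In the calculation, the path has a single stage.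

Which way does charge go? Partner A has given up 0.07 e of charge at the transition state, and partner B has taken up 0.07 e of charge at the transition state. The atom to check on partner A is S8, which goes in as S8 with a charge of -0.04 e at the reactant end of the path and appears as S8 with a charge of 0.20 e at the transition state.

On to energies. What follows is electronic energy at ωB97M-V/def2-TZVP on geometries from B3LYP-D3(BJ)/def2-SVP in the gas phase wherever nothing else is named, with each barrier counted from the complex of the two partners. What does it cost to bend each partner into shape? Here the electronic distortion energy of partner A at B3LYP-D3(BJ)/def2-SVP in the gas phase, 20.8 kcal/mol, is larger than that of partner B, 10.7 kcal/mol. Set against this distortion is an electronic interaction energy of -24.6 kcal/mol between the two distorted partners at the transition state at B3LYP-D3(BJ)/def2-SVP in the gas phase.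

How high is the climb? The calculation puts it at a 21.9 kcal/mol barrier in electronic energy above the complex of the two partners at ωB97M-V/def2-TZVP//B3LYP-D3(BJ)/def2-SVP in the gas phase.

And where does the step end? It ends with a -33.1 kcal/mol reaction energy in electronic energy between the minima at the two ends of the path at ωB97M-V/def2-TZVP//B3LYP-D3(BJ)/def2-SVP in the gas phase.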